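`c1cncc([C:8]([CH:4]=[C:3]=[O:7])=[O:2])c1.C[C:5]#[CH:6]`

Study note on the ketene and propyne step. A pyridine ring sits on C8, the carbonyl carbon bearing O2. C8 is bonded to C4, which carries one hydrogen, and C4 is bonded to C3, the ketene carbon that holds O7. In propyne the methyl group sits on C5, and C6 carries the terminal hydrogen. As drawn: `c1cncc([C:8]([CH:4]=[C:3]=[O:7])=[O:2])c1.C[C:5]#[CH:6]>>C[c:5]1[c:3](=[O:7])[cH:4][c:8](-c2cccnc2)[o:2][cH:6]1`. As drawn, from left to right, this step is a [4+2] cycloaddition of an alpha-oxoketene with an alkyne to a 4H-pyran-4-one.

Two bonds form: O2-C6 and C3-C5. In the same step C8-C4 rises to a double bond, while O2-C8 and C4-C3 each drop to a single bond and C5-C6 drops from a triple to a double bond. The product holds a six-membered ring with one oxygen in it.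

How hard should this be? The forecaster thought C3 would be strongly electrophilic. The forecaster reasoned that the methyl group would push electron density toward C6, which would make C6 the more nucleophilic alkyne carbon. Pairing C3 with the methyl-bearing C5 should then raise the barrier somewhat. The forecaster judged the pyridyl ketone group mildly electron withdrawing. An unactivated alkyne was thought to be a poorer partner than an electron-rich alkene, so the barrier should sit well above those of such alkenes.

And the energy of the whole step? The forecaster reasoned that an alkyne pi bond and a ketene pi bond would be traded for two strong sigma bonds. The forecaster assumed a flat ring in the product, and it expected the step to be strongly downhill.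

Now to the calculation. The level is ωB97M-V/def2-TZVP//B3LYP-D3(BJ)/def2-SVP in the gas phase and the energies are given in electronic energy, unless something else is named; a barrier is counted from the separated molecules. The calculation finds a barrier of 24.6 kcal/mol in electronic energy above the separated molecules at ωB97M-V/def2-TZVP//B3LYP-D3(BJ)/def2-SVP in the gas phase. The blind forecast of 27.0 kcal/mol for the barrier in electronic energy above the separated molecules at ωB97M-V/def2-TZVP//B3LYP-D3(BJ)/def2-SVP in the gas phase lies 2.4 kcal/mol over the calculated value.

The two partners also form a complex, and this minimum is a starting point of its own. Seen from there, the saddle point stands at a barrier of 27.8 kcal/mol in electronic energy above the complex of the two partners at ωB97M-V/def2-TZVP//B3LYP-D3(BJ)/def2-SVP in the gas phase.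

Next, how far apart the two zeros lie. Counted from the complex of the two partners the barrier in electronic energy at B3LYP-D3(BJ)/def2-SVP in the gas phase is 4.9 kcal/mol higher than counted from the separated molecules. Keep basis-set superposition in mind: with a double-zeta basis, partners that sit close use each other's basis functions, so the complex and the saddle point both come out a few kcal/mol too low relative to the separated molecules.

On to the methods, with the geometries kept. On the geometries optimised at B3LYP-D3(BJ)/def2-SVP, the saddle point's and those of the minima on both sides, the barrier in electronic energy above the separated molecules in the gas phase comes to 16.4 kcal/mol at B3LYP-D3(BJ)/def2-SVP, 20.2 kcal/mol at B3LYP-D3(BJ)/def2-TZVP, 16.0 kcal/mol at PBE0-D3(BJ)/def2-SVP, 22.0 kcal/mol at ωB97X-D/def2-SVP and 24.6 kcal/mol at ωB97M-V/def2-TZVP. Keeping the functional and changing the basis set, in electronic energy in the gas phase, the change from B3LYP-D3(BJ)/def2-SVP to B3LYP-D3(BJ)/def2-TZVP//B3LYP-D3(BJ)/def2-SVP raises the barrier, counted from the separated molecules, by 3.8 kcal/mol. Keeping the basis set and changing the functional, in electronic energy in the gas phase, the change from B3LYP-D3(BJ)/def2-SVP to PBE0-D3(BJ)/def2-SVP//B3LYP-D3(BJ)/def2-SVP moves the barrier, counted from the separated molecules, by 0.4 kcal/mol, which counts as about the same. With one further functional, in electronic energy in the gas phase, the change from B3LYP-D3(BJ)/def2-SVP to ωB97X-D/def2-SVP//B3LYP-D3(BJ)/def2-SVP raises the barrier, counted from the separated molecules, by 5.6 kcal/mol.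

Last, where the step leads. The step ends at a reaction energy of -55.0 kcal/mol in electronic energy between the separate, relaxed molecules of the two sides at ωB97M-V/def2-TZVP//B3LYP-D3(BJ)/def2-SVP in the gas phase. The blind forecast of -62.0 kcal/mol for the reaction energy in electronic energy between the separate, relaxed molecules of the two sides at ωB97M-V/def2-TZVP//B3LYP-D3(BJ)/def2-SVP in the gas phase lies 7.0 kcal/mol under the calculated value. The path has a reaction energy of -51.9 kcal/mol in electronic energy between the minima at the two ends of the path at ωB97M-V/def2-TZVP//B3LYP-D3(BJ)/def2-SVP in the gas phase. It also has a reaction energy of -57.3 kcal/mol in electronic energy between the minima at the two ends of the path at B3LYP-D3(BJ)/def2-SVP in the gas phase.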